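In `N#CC[C@H:3]1[CH2:8][O:7][C:2]1=O>>N#CC[CH:3]=[C:2]=O.[CH2:8]=[O:7]`, a cyanomethyl side chain stands on C3, an exocyclic carbonyl oxygen on C2, and two hydrogens on C8. As drawn, from left to right, this step is a [2+2] cycloreversion of a beta-lactone to a ketene and a carbonyl compound.

What does the reactant look like? It is a single molecule with a four-membered ring. The ring runs from C2 to C3, on to C8, on to O7 and back to C2. C2 and O7 form the ester link of the lactone, and O7 is the only heteroatom in the ring. C3 is the one stereocentre, with its hydrogen, the side chain, C2 and C8 as its four substituents. The side chain lies outside the ring, and a methylene separates its cyano group from C3. No bond of the side chain stands among those that change.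

Which bonds change, and between which atoms? Two bonds break: C3-C8 and O7-C2. They are opposite sides of the ring, and each ring atom keeps one ring neighbour. C3-C2 rises to a double bond. C8-O7 rises to a double bond. No bond forms between atoms that are apart in the reactant.

What stands on the right of the arrow? There are two molecules and no ring. One is the ketene `N#CC[CH:3]=[C:2]=O`, in which C2 carries the carbonyl oxygen and C3 keeps its hydrogen and the side chain. The other is formaldehyde, `[CH2:8]=[O:7]`, in which C8 keeps its two hydrogens. The stereocentre of the reactant is gone. No atom carries a formal charge on either side.

Geometries from B3LYP-D3(BJ)/def2-SVP; on them electronic energies in the gas phase, barriers from the reactant at its lowest located minimum. 61.1 kcal/mol at B3LYP/def2-SVP, 59.9 kcal/mol at B3LYP-D3(BJ)/def2-SVP: this step's barrier moves by -1.2 kcal/mol between the two. In its class, 161 steps computed alike, the same change comes to -0.6 kcal/mol in the median and to between -1.1 kcal/mol and 0.0 kcal/mol in eight of ten: this step lies under the lower end of that span. What to allow for on a next step of this class computed alike: 0.6 kcal/mol around the barrier at B3LYP/def2-SVP with the class's median added, as in eight of ten or more of these steps. For this step too the sum came within the allowance: 60.5 kcal/mol, 0.6 kcal/mol from its barrier at B3LYP-D3(BJ)/def2-SVP.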